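`CO[C:6]1=[N:7][C@H:4](c2cccc([N+](=O)[O-])c2)[CH2:2]1`

Take the bonds that have to change in this ring opening. C2-C4 breaks, C2-C6 rises to a double bond, N7-C4 rises to a double bond, and C6-N7 drops to a single bond. Where do you find them? Look at the starting molecule, `CO[C:6]1=[N:7][C@H:4](c2cccc([N+](=O)[O-])c2)[CH2:2]1`: its small ring has four atoms. C4 carries the nitrophenyl group and one hydrogen, C6 carries the methoxy group, and C2 is the methylene carbon between C4 and C6. Cut C2-C4 and you can read the result straight off the drawing: the ring is gone, and an open chain runs from the methylene end through C6 and N7 to C4.

Where, then, is the fork, when both paths need this one set of bonds? It lies in the name of the product. The double bond between N7 and C4 can carry the nitrophenyl group in two ways, and you get two products from the one reactant: the E-imine `C=C(/N=C/c1cccc([N+](=O)[O-])c1)OC` and the Z-imine `C=C(/N=C\c1cccc([N+](=O)[O-])c1)OC`. Same bonds, two names: that is the whole fork.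

What is open? How long is C2-C4 at each transition state? How high is each barrier? And what goes with what? Keep these questions in mind and take them one at a time.

One word on terms: by bond order is meant the Wiberg bond order in the IAO basis, at B3LYP-D3(BJ)/def2-SVP. Now go along the E-imine path to its saddle point. The optimised structure there has C2-C4 measuring 2.16 Å at the E-imine transition state, and C2-C4 stands at 49% of its change in bond order. Now do the same on the Z-imine path. Its transition state shows C2-C4 measuring 2.23 Å at the Z-imine transition state, and C2-C4 stands at 51% of its change in bond order. Where along the path do these structures stand? The transition state is central in both paths. Has the breaking bond come equally far in the two? The share of its change in bond order that C2-C4 has made at the E-imine transition state, 49%, and that at the Z-imine transition state, 51%, are about the same.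

Now for the heights, and with them the convention for every energy in this lecture: energies are given in electronic energy at ωB97M-V/def2-TZVP//B3LYP-D3(BJ)/def2-SVP in the gas phase, unless something else is named, and a barrier is counted from the reactant at its lowest located minimum. How high is each barrier, then? In the calculation, from the E-imine path to the Z-imine path the barrier in electronic energy above the reactant at its lowest located minimum at ωB97M-V/def2-TZVP//B3LYP-D3(BJ)/def2-SVP in the gas phase goes up by 7.8 kcal/mol, from 34.8 kcal/mol to 42.6 kcal/mol. Put the two paths next to each other and the E-imine path is favoured over the Z-imine path, of the paths computed. Does the geometry's own level give a second pair of barriers? Yes: the barrier in electronic energy above the reactant at its lowest located minimum at B3LYP-D3(BJ)/def2-SVP in the gas phase on the Z-imine path, 36.8 kcal/mol, is higher than that on the E-imine path, 29.5 kcal/mol.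

What about the two products, each set against the ring you started from? The reaction energy in electronic energy between the separate, relaxed molecules of the two sides at ωB97M-V/def2-TZVP//B3LYP-D3(BJ)/def2-SVP in the gas phase on the E-imine path, 1.9 kcal/mol, is lower than that on the Z-imine path, 8.7 kcal/mol.

Now you return to the bond that breaks and put its two lengths next to each other. C2-C4 at the Z-imine transition state, 2.23 Å, is longer than that bond at the E-imine transition state, 2.16 Å. Does the C2-C4 distance go along with the barrier here? In this pair the lower barrier in electronic energy above the reactant at its lowest located minimum at ωB97M-V/def2-TZVP//B3LYP-D3(BJ)/def2-SVP in the gas phase goes with the shorter C2-C4 distance at the transition state.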